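`[C@@H]12[C@H]3N1[C@@H:1]([CH2:5]2)[C@H:6]3[OH:3]`

I start with what is drawn. The hydroxyl group sits on C6, and H3 is its hydrogen. C6 is bonded to C1. C1 is bonded to C5 and to the ring nitrogen. C5 is a methylene carbon, and H5 is one of its two hydrogens. The skeleton holds one three-membered ring and two four-membered rings, all sharing the nitrogen. C6-C1 lies in one of the four-membered rings.

I write the step down: `[C@@H]12[C@H]3N1[C@@H:1]([CH2:5]2)[C@H:6]3[OH:3]>>[H][H].[C@@H]12[C@H]([CH:6]=[O:3])N1[CH:1]=[CH:5]2`. Now I read off the changes. H3-H5 forms. C5-H5 breaks. O3-H3 breaks. C6-C1 breaks. C5-C1 rises to a double bond, and O3-C6 rises to a double bond. The six atoms H3, O3, C6, C1, C5 and H5 form a ring at the transition state.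

From these structures one would expect a single cyclic event, with no intermediate possible. The forecaster concluded that the path should run in one stage. The forecaster argued that breaking a carbon-hydrogen bond, an oxygen-hydrogen bond and a carbon-carbon bond should be costly. It reasoned that opening the four-membered ring at C6-C1 would lower that cost. The forecaster pictured the hydrogen pair as well formed at the saddle point. It expected C6-C1 to be only partly stretched there. So H3-H5 should change before C6-C1. The forecaster judged that the new bond would be largely made at the saddle point, and it concluded that the transition state should be late.

Now I need numbers. Energies are given in electronic energy at B3LYP-D3(BJ)/def2-SVP in the gas phase, unless something else is named, and a barrier is counted from the minimum at the reactant end of the path. The charges are IAO charges and the bond orders are of Wiberg's kind, in the IAO basis.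

I check H3-H5 and C6-C1 near the start. 1% into the stretch of the path in which the bonds change, the electronic energy at B3LYP-D3(BJ)/def2-SVP in the gas phase stands at 25.7 kcal/mol above the minimum at the reactant end of the path; H3-H5 is 1.61 Å long (bond order 0.02), C5-H5 is 1.11 Å long (0.93), C6-C1 is 1.93 Å long (0.83), O3-H3 is 0.96 Å long (0.84).

Where does the transition state lie? The transition state lies at 51% of the stretch of the path in which the bonds change. The height comes next. The calculation gives a barrier in electronic energy above the minimum at the reactant end of the path at B3LYP-D3(BJ)/def2-SVP in the gas phase that comes to 78.6 kcal/mol. Computed beside it is a barrier in electronic energy above the minimum at the reactant end of the path at ωB97M-V/def2-TZVP//B3LYP-D3(BJ)/def2-SVP in the gas phase that comes to 88.5 kcal/mol. The blind forecast of 58.0 kcal/mol for the barrier in electronic energy above the minimum at the reactant end of the path at B3LYP-D3(BJ)/def2-SVP in the gas phase was 20.6 kcal/mol too low. On its place along the path, the blind forecast that the transition state would be late holds: judged by how far the bond changes have come, the transition state is late. Now the number of stages. The forecast that the path would run in one stage holds: the path has a single stage.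

Do C5-H5 and O3-H3 move in sequence? Along the path C5-H5 and O3-H3 change together. And what of the sequence of H3-H5 and C6-C1? The blind forecast that H3-H5 would change before C6-C1 along the path has the numbers near the start leaning against it: they put C6-C1 ahead, though not by enough on every measure for a firm call.

Then I check the same four bonds once more. 96% into the stretch of the path in which the bonds change, the electronic energy at B3LYP-D3(BJ)/def2-SVP in the gas phase stands at 60.1 kcal/mol above the minimum at the reactant end of the path; H3-H5 is 0.75 Å long (bond order 0.92), C5-H5 is 2.17 Å long (0.03), C6-C1 is 2.34 Å long (0.08), O3-H3 is 1.82 Å long (0.05). The point at 96% of that stretch is not the path's end: its energy stands 19.7 kcal/mol above the minimum at the product end of the path. For the whole step I note a 40.4 kcal/mol reaction energy in electronic energy between the minima at the two ends of the path at B3LYP-D3(BJ)/def2-SVP in the gas phase.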